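`C/[N:4]=[N+:9](\C)[N-:6]C(=O)C(F)(F)F.C[Se][CH:3]=[CH2:5]>>C[Se][C@@H:3]1[N:4](C)[N:9](C)[N:6](C(=O)C(F)(F)F)[CH2:5]1`

`COC(=O)[N-:6]/[N+:9](C)=[N:4]/C.C[Se][CH:3]=[CH2:5]>>COC(=O)[N:6]1[N:9](C)[N:4](C)[C@@H:3]([Se]C)[CH2:5]1`

Read from left to right, both reactions drawn here are of one class: each is a 1,3-dipolar cycloaddition of an azimine to an alkene.

The single change between the two structures lies in the group on N6: the trifluoroacetyl member carries a carbonyl whose carbon bears a trifluoromethyl group, and the methoxycarbonyl member carries a carbonyl whose carbon bears a methoxy group. Everything else in the drawings is common to both. N6 is itself a reacting atom, one that gains a bond, so the changed group stands directly on a reacting atom; its carbonyl carbon is attached to N6, and the part that differs sits one atom beyond that carbon.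

In each member the azimine is a chain of three nitrogens, N4, N9 and N6. N4 carries a methyl group and is joined by a double bond to N9, which carries a second methyl group and a formal positive charge; N9 is joined by a single bond to N6, which has the formal negative charge. The partner is the same alkene in both: C3 bears the methylseleno group and C5 is a methylene end. Two bonds form, N4-C3 and N6-C5, and no bond breaks as drawn. N4-N9 drops to a single bond, and C3-C5 drops to a single bond. Each product is an uncharged saturated ring of five atoms, running N4, N9, N6, C5, C3, with methyl groups on N4 and N9, the methylseleno group on C3, and the member's own group on N6.

No structure is optimised anew for the other kind of energy: geometries and harmonic frequencies are those of B3LYP-D3(BJ)/def2-SVP; no lower barrier is named where the two lie within 1.0 kcal/mol; a barrier means, for both members, the height above the separated molecules; every barrier below is computed at B3LYP-D3(BJ)/def2-SVP in the gas phase; a free energy here means 298.15 K and an ideal gas at 1 atm for every molecule; two freely moving molecules have become one body at the saddle point, which trades translation and rotation for vibration, and the free energy counts this trade where the electronic energy does not. The trifluoroacetyl member comes to a barrier of 3.0 kcal/mol in electronic energy, the methoxycarbonyl member to one of 4.7 kcal/mol; the gap is 1.7 kcal/mol, and the lower barrier is the trifluoroacetyl member's. In free energy the barrier is 18.4 kcal/mol for the trifluoroacetyl member and 20.0 kcal/mol for the methoxycarbonyl member: the two lie 1.6 kcal/mol apart, and the trifluoroacetyl member has the lower barrier. The change from electronic energy to free energy moves the trifluoroacetyl member's barrier by +15.4 kcal/mol and the methoxycarbonyl member's by +15.3 kcal/mol; the methoxycarbonyl member's barrier less the trifluoroacetyl member's makes a gap of +1.7 kcal/mol before the change and of +1.6 kcal/mol after, a move of 0.1 kcal/mol. With 192 pairs of 165 reactions of this class counted, 15.6 kcal/mol is the median size of a barrier's move and 0.5 kcal/mol that of a gap's; eight of ten gaps move by 0.9 kcal/mol or less; counted over the 120 pairs whose gap is called in electronic energy: the same order in free energy in 101, the other order in none, too close to call in 19; this pair is among those counted. Should a further pair of this class come up, the gap in free energy is usually found within 0.9 kcal/mol of the gap in electronic energy; a barrier by itself moves by 15.6 kcal/mol in the median, at least twice as far as a gap (0.5 kcal/mol); these numbers leave aside how near the harmonic treatment comes to the truth. For this pair the gap's move is 0.1 kcal/mol: within the 0.9 kcal/mol that covers eight cases of ten; the trifluoroacetyl member has the lower barrier in electronic energy and in free energy alike: the order holds.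

How often such an estimate holds was counted on some computed cases of the class; for further cases it may hold less often.

Outside that comparison, on the same geometries, the more reliable ωB97M-V/def2-TZVP gives electronic barriers of 11.4 kcal/mol for the trifluoroacetyl member and 11.5 kcal/mol for the methoxycarbonyl member. By those values the two barriers are too close to rank. In free energy, by the same corrections as above, they become 26.8 kcal/mol for the trifluoroacetyl member and 26.8 kcal/mol for the methoxycarbonyl member, so there the two barriers are too close to rank.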